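The question: in the step `FC(F)/[CH:6]=[CH:8]/[CH:4]=[CH:7]/CCC[CH:1]=[CH2:3]>>FC(F)[C@H:6]1[CH2:3][C@@H:1]2CCC[C@H:7]2[CH:4]=[CH:8]1`, which bonds change, how high is the barrier, and what does the transition state look like?

At first sight the forecaster thought of C6, C8, C4 and C7 as the diene and of C1 and C3 at the far end of the tether as its partner. The step drawn here, read from left to right, is an intramolecular Diels-Alder reaction. As drawn, the chain carries a difluoromethyl group on C6, and a tether of three methylene carbons links C7 to C1. Two bonds form. C7-C1 closes a five-membered ring, and C6-C3 closes a six-membered ring. C4-C8 rises to a double bond, while C7-C4, C8-C6 and C1-C3 each drop to a single bond.

The forecaster reasoned that a mildly withdrawing difluoromethyl group and a plain terminal alkene make no strong donor-acceptor pairing. That pairing should therefore do little to pull the barrier down. The tether should give the main help, and it should do so by holding the two partners near each other. The forecaster concluded that the step would be only weakly activated and that its barrier would follow from that. For the lengths, the forecaster reasoned that C6 is electron-poor and C3 unhindered, so these two atoms should come together first. C6-C3 should therefore be the shorter of the two forming bonds. The forecaster expected C7-C1 to stay longer because its carbons both carry the tether and must close the five-membered ring. The forecaster pictured the transition state roughly midway between reactant and product, with the pi bonds only partly reorganized.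

Take the bond that closes the five-membered ring: the calculation has C7-C1 measuring 1.53 Å at the product end of the path and C7-C1 measuring 2.20 Å at the transition state. The forecast of 2.32 Å for C7-C1 is 0.12 Å longer than the calculated value and counts as a hit. For the bond that closes the six-membered ring, the optimised structure shows C6-C3 measuring 1.55 Å at the product end of the path and C6-C3 measuring 2.26 Å at the transition state. The forecast of 2.18 Å for C6-C3 is 0.08 Å shorter than the calculated value and counts as a hit. Set side by side, C6-C3 at the transition state, 2.26 Å, is longer than C7-C1, 2.20 Å. The forecast that C6-C3 would be the shorter of the two forming bonds does not hold.

Next comes the look of the transition state, and here charges are IAO charges and bond orders are Wiberg bond orders in the IAO basis, at B3LYP-D3(BJ)/def2-SVP. The saddle point carries a C7-C1 bond order of 0.36 at the transition state and a C6-C3 bond order of 0.37. Around the ring of reacting atoms it has a C4-C8 bond order of 1.39, a C7-C4 bond order of 1.46 and a C8-C6 bond order of 1.47, and the alkene partner shows a C1-C3 bond order of 1.51. C7-C1 has made 36% of its change in bond order, and C6-C3 has made 37% of its change in bond order. The two forming bonds have made 37% of their change in bond order on average, with a synchronicity of 0.99 at the transition state. The path runs in one stage, and along the path C6-C3 and C7-C1 change together. The blind forecast that the transition state would be central does not hold: this is an early transition state.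

That leaves the height of the step, for which unless the sentence names something else, read every energy as electronic energy at ωB97M-V/def2-TZVP on geometries from B3LYP-D3(BJ)/def2-SVP in the gas phase and every barrier as measured from the reactant at its lowest located minimum. Across the whole step the calculation gives a reaction energy of -35.9 kcal/mol between the reactant and the product, each at its lowest located minimum, in electronic energy at ωB97M-V/def2-TZVP//B3LYP-D3(BJ)/def2-SVP in the gas phase. On the way to the transition state the reactant faces a barrier that comes to 27.5 kcal/mol above the reactant at its lowest located minimum, in electronic energy at ωB97M-V/def2-TZVP//B3LYP-D3(BJ)/def2-SVP in the gas phase. The blind forecast of 25.5 kcal/mol for the barrier in electronic energy above the reactant at its lowest located minimum at ωB97M-V/def2-TZVP//B3LYP-D3(BJ)/def2-SVP in the gas phase lies 2.0 kcal/mol under the calculated value and counts as a hit.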